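In `Fc1c(F)c(F)c(-c2ccc[c:3]([N:2]=[N+:8]=[N-:4])[n:7]2)c(F)c1F>>Fc1c(F)c(F)c(-c2ccc[c:3]3[n:2][n:8][n:4][n:7]23)c(F)c1F` one bond has to be made, N7-N4, and no bond is drawn as broken outright. N4 is the terminal nitrogen of the azide chain, the atom that carries the formal negative charge on the left of the arrow, and N7 is the pyridine nitrogen. Throughout, bond orders are Wiberg bond orders in the IAO basis. By those computed orders two further bonds change: the order of C3-N2 goes up and that of N8-N4 goes down.

The connectivity of the reactant can be read directly from the drawing. C3 is the ring carbon that carries the azide through N2, and it is bonded to N7 in the ring, so the chain of three nitrogens, N2, N8 and N4, starts one atom away from the nitrogen that its far end must reach. N8 carries the formal positive charge. With N7-N4 in place, the atoms C3, N2, N8, N4 and N7 are linked in a closed loop. The drawn product has a five-membered ring of four nitrogens and one carbon, fused to the pyridine, and it carries no formal charges. The pentafluorophenyl group is bonded to the ring carbon on the other side of N7, and no bond of that group is among the bonds that change.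

The step drawn here, read from left to right, is an azide-tetrazole ring closure.

What the drawings leave open can be put as questions. How high is the barrier of this step, and where along the path does the saddle point lie? Does the path pass through an intermediate on the way? Where does N7-N4 reach the midpoint of its change? And how does the product end stand against the reactant end?

Answering these requires a common reference for the energies: the level is B3LYP-D3(BJ)/def2-SVP in the gas phase and the energies are given in electronic energy, unless something else is named; a barrier is counted from the minimum at the reactant end of the path.

One separation deserves attention along this path, that of N7 and N4, two atoms that begin unbonded and finish joined. The pair is followed from this point on, and at 24% of the stretch of the path in which the bonds change the electronic energy at B3LYP-D3(BJ)/def2-SVP in the gas phase is 18.8 kcal/mol above the minimum at the reactant end of the path, with N7-N4 at 2.21 Å (bond order 0.22).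

The next place to look is the saddle point itself, with its position on the path and its height. The transition state lies at 49% of the stretch of the path in which the bonds change. Judged by how far the bond changes have come, the transition state is early. For the height, the calculation gives a barrier in electronic energy above the minimum at the reactant end of the path at B3LYP-D3(BJ)/def2-SVP in the gas phase that comes to 20.9 kcal/mol. Beside it stands a barrier in electronic energy above the minimum at the reactant end of the path at ωB97M-V/def2-TZVP//B3LYP-D3(BJ)/def2-SVP in the gas phase that comes to 20.6 kcal/mol.

As for an intermediate, the path runs in one stage.

That leaves the new bond between the two nitrogens, and the place where its change passes the midpoint. N7-N4 reaches half of its change at 60% of the stretch of the path in which the bonds change.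

The last place to inspect on the molecule is the same pair of nitrogens at a point past the saddle. At 76% of the stretch of the path in which the bonds change the electronic energy at B3LYP-D3(BJ)/def2-SVP in the gas phase is 16.4 kcal/mol above the minimum at the reactant end of the path, with N7-N4 at 1.67 Å (bond order 0.83).

The point at 76% of that stretch is not the path's end: its energy stands 14.0 kcal/mol above the minimum at the product end of the path. The step carries a reaction energy in electronic energy between the minima at the two ends of the path at B3LYP-D3(BJ)/def2-SVP in the gas phase that comes to 2.4 kcal/mol. This step's reaction energy is better taken from ωB97M-V/def2-TZVP, which on the same geometries gives -2.6 kcal/mol. In electronic energy the step is therefore downhill, not uphill.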